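`Cl/[CH:7]=[CH:3]\[CH:4]=[CH2:8].O=C1C=CC(=O)[CH:2]=[C:5]1F`

Look first at the ring of six atoms in which the bonds change at the saddle point: C8, C4, C3, C7 from one molecule, C5 and C2 from the other. The chain of four carbons belongs to the diene `Cl/[CH:7]=[CH:3]\[CH:4]=[CH2:8]`, which carries chlorine on C7. The remaining two atoms are a ring double bond of `O=C1C=CC(=O)[CH:2]=[C:5]1F`, with fluorine on C5 and a hydrogen on C2. What does the drawing ask of these atoms? Two bonds form, C8-C2 and C7-C5. C8-C4 drops to a single bond, C3-C7 drops to a single bond, and C2-C5 drops to a single bond. C4-C3 rises to a double bond. The product is `O=C1C=CC(=O)[C@H:2]2[CH2:8][CH:4]=[CH:3][C@@H:7](Cl)[C@@:5]12F`, and the transition state has the exo shape.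

Where do the geometries come from? The saddle point and the minima on both sides were optimised at B3LYP-D3(BJ)/def2-SVP in the gas phase; each other level is a single point on those structures. Before any energy, fix the convention: unless something else is named, an energy here is an electronic energy at B3LYP-D3(BJ)/def2-SVP in the gas phase, and a barrier is counted from the separated molecules.

Now the open questions. How high is the barrier of this step? By how much does that number differ when you keep the geometries and change the level? Does the reaction energy differ as well?

Take the shifts in order, you can follow the names. Keep the functional and take the other basis set: set against B3LYP-D3(BJ)/def2-SVP, B3LYP-D3(BJ)/def2-TZVP//B3LYP-D3(BJ)/def2-SVP raises the barrier, counted from the separated molecules, by 4.9 kcal/mol, both in electronic energy in the gas phase. Next comes the second functional: set against B3LYP-D3(BJ)/def2-SVP, PBE0-D3(BJ)/def2-TZVP//B3LYP-D3(BJ)/def2-SVP raises the barrier, counted from the separated molecules, by 3.0 kcal/mol, both in electronic energy in the gas phase. And the third? Here set against B3LYP-D3(BJ)/def2-SVP, ωB97X-D/6-311+G(d,p)//B3LYP-D3(BJ)/def2-SVP raises the barrier, counted from the separated molecules, by 7.7 kcal/mol, both in electronic energy in the gas phase.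

With the shifts in hand, you can read the barriers themselves in the same order: the barrier in electronic energy above the separated molecules in the gas phase, always with the saddle point and the minima on both sides as optimised at B3LYP-D3(BJ)/def2-SVP, comes to 15.8 kcal/mol at B3LYP-D3(BJ)/def2-SVP, 20.8 kcal/mol at B3LYP-D3(BJ)/def2-TZVP, 18.8 kcal/mol at PBE0-D3(BJ)/def2-TZVP and 23.6 kcal/mol at ωB97X-D/6-311+G(d,p).

What of the other side of the step? At the geometry's own level the calculation finds a -41.8 kcal/mol reaction energy in electronic energy between the separate, relaxed molecules of the two sides at B3LYP-D3(BJ)/def2-SVP in the gas phase. The next level in our order has a -32.5 kcal/mol reaction energy in electronic energy between the separate, relaxed molecules of the two sides at B3LYP-D3(BJ)/def2-TZVP//B3LYP-D3(BJ)/def2-SVP in the gas phase. After it you meet a -42.3 kcal/mol reaction energy in electronic energy between the separate, relaxed molecules of the two sides at PBE0-D3(BJ)/def2-TZVP//B3LYP-D3(BJ)/def2-SVP in the gas phase. The list closes with a -43.7 kcal/mol reaction energy in electronic energy between the separate, relaxed molecules of the two sides at ωB97X-D/6-311+G(d,p)//B3LYP-D3(BJ)/def2-SVP in the gas phase.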